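`C(n1nc(-c2ccc3c(c2)nc(o3)N[C:1](=[O:8])[O:2][C:7](C)(C)[CH3:9])c2c1nc(N)nc2C(F)(F)F)(C)C`

Which atom holds H9 at the transition state of this step, C9 or O8, and how high does that transition state stand? We write the step on the board: `C(n1nc(-c2ccc3c(c2)nc(o3)N[C:1](=[O:8])[O:2][C:7](C)(C)[CH3:9])c2c1nc(N)nc2C(F)(F)F)(C)C>>FC(F)(F)c1c2c(nc(n1)N)n(C(C)C)nc2-c1cc2c(oc(N[C:1](=[O:2])[OH:8])n2)cc1.C[C:7](=[CH2:9])C`.

In kind, the step is a loss of isobutene from a tert-butyl carbamate.

Let us read the left side with care. C1 is bonded to O8, to O2 and to a nitrogen that links it to the ring system. O2 is bonded to C7, and C7 bears three carbons: two methyl groups and C9, a third methyl carbon that carries H9. On the right side, the former H9 sits on O8, and C7 and C9 belong to the isobutene. One bond forms, O8-H9, and two break, O2-C7 and C9-H9. C1-O8 turns into a single bond, C1-O2 turns into a double bond, and C7-C9 turns into a double bond.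

What do we ask of the saddle point? How long are the three bonds that form or break there? What are their bond orders, and what are the orders of the bonds around them?

We begin with the reactant, which has an O2-C7 length of 1.47 Å at the start of the path and a C9-H9 distance of 1.09 Å at the reactant end of the path. The saddle point shows lengths of 1.42 Å for O8-H9 and 2.23 Å for O2-C7 and 1.24 Å for C9-H9. On the other side, the product has O8-H9 of length 0.98 Å at the path's product end.

Lengths alone leave us short of a full picture, so we turn to bond orders. Here the bond orders are Wiberg's, from GFN2-xTB. For the hydrogen at the transition state, we read C9-H9 with a bond order of 0.55 at the saddle point and O8-H9 with a bond order of 0.26. The oxygen and carbon that part company show O2-C7 with a bond order of 0.18. Around C1 we have C1-O8 with a bond order of 1.40 and C1-O2 with a bond order of 1.46. The two carbons of the isobutene show C7-C9 with a bond order of 1.36.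

Now to the second half of our question, the energy. Here barriers count from the path's first minimum, in gas-phase free energy (low modes treated after Grimme, at 298 K and 1 atm).

A neural network potential named OrbMol v2 yielded both geometries and energies. The potential was fitted to ωB97M-V/def2-TZVPD. A small network taught on like steps at the potential's target DFT level adjusted the electronic energies and left the geometries unchanged.

For this step the computation yields a barrier of 35.7 kcal/mol. For the two sides of the step we have an energy change of 8.6 kcal/mol, from the first minimum to the last, with the products together as one complex. The path began from a single starting conformer. Thermal terms stem from the potential without the correction.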